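Look at the ring of five reacting atoms in which the bonds change, and take the step as drawn: `C[Si](C)(C)C[CH2:5][S:3][S@:8](C)=[O:2]>>C[S:8][OH:2].C[Si](C)(C)C[CH:5]=[S:3]`. Walk round that ring with your finger: H5, C5, S3, S8, O2, and back to H5. What can you read off the drawing alone? Quite a lot. The H5-C5 bond breaks, the S3-S8 bond breaks, and the new H5-O2 bond forms. C5-S3 rises to a double bond, and S8-O2 drops to a single bond. Two molecules come out of it, `CSO` and `C[Si](C)(C)CC=S`.

As drawn, from left to right, this step is a syn elimination of a thiosulfinate over five centres, giving a thiocarbonyl compound and a sulfenic acid.

So what do you quote as the barrier of this step? Which kind of energy, which level, which medium? And how far does the number move when you change one of them?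

Barriers are counted from the minimum at the reactant end of the path; unless something else is named they are given in electronic energy, in the gas phase, at ωB97M-V/def2-TZVP//B3LYP-D3(BJ)/def2-SVP. For this saddle point the calculation gives a 27.0 kcal/mol barrier at ωB97M-V/def2-TZVP//B3LYP-D3(BJ)/def2-SVP in the gas phase, in electronic energy, above the minimum at the reactant end of the path.

Now change the kind of energy, one term at a time. Zero-point energy is the vibrational energy that a molecule keeps even in its lowest state. With that term included, you have a 23.2 kcal/mol barrier at ωB97M-V/def2-TZVP//B3LYP-D3(BJ)/def2-SVP in the gas phase, in electronic energy with zero-point energy, above the minimum at the reactant end of the path. As a shift, the barrier, counted from the minimum at the reactant end of the path, falls by 3.8 kcal/mol when electronic energy with zero-point energy takes the place of electronic energy at B3LYP-D3(BJ)/def2-SVP in the gas phase. What comes next? Enthalpy, which gives a 23.2 kcal/mol barrier at ωB97M-V/def2-TZVP//B3LYP-D3(BJ)/def2-SVP in the gas phase, in enthalpy, above the minimum at the reactant end of the path. Then free energy, where the harmonic treatment gives a 22.6 kcal/mol barrier at ωB97M-V/def2-TZVP//B3LYP-D3(BJ)/def2-SVP in the gas phase, in free energy (harmonic, 1 atm), above the minimum at the reactant end of the path. As a shift, the barrier, counted from the minimum at the reactant end of the path, falls by 4.4 kcal/mol when free energy (harmonic, 1 atm) takes the place of electronic energy at B3LYP-D3(BJ)/def2-SVP in the gas phase. And the low modes? Their treatment brings you to a 22.8 kcal/mol barrier at ωB97M-V/def2-TZVP//B3LYP-D3(BJ)/def2-SVP in the gas phase, in free energy (low modes after Grimme, 1 atm), above the minimum at the reactant end of the path. What about the standard state? With that changed, the harmonic figure is a 22.6 kcal/mol barrier at ωB97M-V/def2-TZVP//B3LYP-D3(BJ)/def2-SVP in the gas phase, in free energy (harmonic, 1 M), above the minimum at the reactant end of the path. The figure with the treated low modes is a 22.8 kcal/mol barrier at ωB97M-V/def2-TZVP//B3LYP-D3(BJ)/def2-SVP in the gas phase, in free energy (low modes after Grimme, 1 M), above the minimum at the reactant end of the path.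

Next, hold the geometries still and change the level. One set of structures, the saddle point and the minima on both sides as optimised at B3LYP-D3(BJ)/def2-SVP, gives a barrier in electronic energy above the minimum at the reactant end of the path in the gas phase of 15.8 kcal/mol at B3LYP-D3(BJ)/def2-SVP, 19.5 kcal/mol at B3LYP-D3(BJ)/6-31G(d), 20.6 kcal/mol at M06-2X/6-31G(d), 27.4 kcal/mol at ωB97X-D/def2-TZVP and 27.0 kcal/mol at ωB97M-V/def2-TZVP. Keep the functional and swap the basis set, and set against B3LYP-D3(BJ)/def2-SVP, B3LYP-D3(BJ)/6-31G(d)//B3LYP-D3(BJ)/def2-SVP raises the barrier, counted from the minimum at the reactant end of the path, by 3.7 kcal/mol, both in electronic energy in the gas phase. Now change the functional as well: set against B3LYP-D3(BJ)/def2-SVP, M06-2X/6-31G(d)//B3LYP-D3(BJ)/def2-SVP raises the barrier, counted from the minimum at the reactant end of the path, by 4.8 kcal/mol, both in electronic energy in the gas phase. Last in the row, set against B3LYP-D3(BJ)/def2-SVP, ωB97X-D/def2-TZVP//B3LYP-D3(BJ)/def2-SVP raises the barrier, counted from the minimum at the reactant end of the path, by 11.6 kcal/mol, both in electronic energy in the gas phase.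

Does the medium move the barrier? Going from the gas phase to a conductor-like polarizable continuum model of acetonitrile at B3LYP-D3(BJ)/def2-SVP, in electronic energy, raises the barrier, counted from the minimum at the reactant end of the path, by 1.1 kcal/mol. Beside that stands a second model: going from the gas phase to the SMD (solvation model based on density) continuum model of acetonitrile at B3LYP-D3(BJ)/def2-SVP, in electronic energy, moves the barrier, counted from the minimum at the reactant end of the path, by 0.6 kcal/mol, which counts as about the same. Then comes the other solvent: going from the gas phase to a conductor-like polarizable continuum model of toluene at B3LYP-D3(BJ)/def2-SVP, in electronic energy, moves the barrier, counted from the minimum at the reactant end of the path, by 0.6 kcal/mol, which counts as about the same. Its second model completes the set: going from the gas phase to the SMD (solvation model based on density) continuum model of toluene at B3LYP-D3(BJ)/def2-SVP, in electronic energy, moves the barrier, counted from the minimum at the reactant end of the path, by 0.0 kcal/mol, which counts as about the same.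

And where does the step lead? The step shows a -3.6 kcal/mol reaction energy at B3LYP-D3(BJ)/def2-SVP in the gas phase, in electronic energy, between the minima at the two ends of the path. It also shows a 6.9 kcal/mol reaction energy at ωB97M-V/def2-TZVP//B3LYP-D3(BJ)/def2-SVP in the gas phase, in electronic energy, between the minima at the two ends of the path.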